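Student: What happens when the substrate meets the fluorophenyl nitrile oxide, and what is the barrier?

Tutor: Let us begin with the drawing: `O(c1c(cc(cc1)C[CH:2]=[CH2:8])OC)C(=O)c1ncccc1.c1c(F)ccc([C:5]#[N+:3][O-:4])c1>>c1(ccc(F)cc1)[C:5]1[CH2:8][C@H:2]([O:4][N:3]=1)Cc1ccc(OC(c2ncccc2)=O)c(OC)c1`. As drawn, the step is a cycloaddition of a nitrile oxide to a terminal alkene. In the substrate, C2 and C8 are the two carbons of the double bond. Nothing but hydrogen sits on C8, a methylene end. C2 bears one hydrogen and a methylene group, and that group links it to a ring with a methoxy group and an ester group. In the fluorophenyl nitrile oxide, C5 carries the fluorinated ring and is bonded to N3, which bears the formal positive charge. O4 sits on N3 and bears the formal negative charge. C8-C5 forms, C2-O4 forms, and a ring closes through C2, C8, C5, N3 and O4. In the product, C5 and N3 are joined by a double bond, and C2-C8 has dropped to a single bond.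

The forecaster saw the structures, the bonds that change, the method and what was asked, and no number. The forecaster reasoned that the methylene group would insulate the aryl ring from the reacting carbons. It expected the para-fluorine to have only a small effect on the dipole. The forecaster reasoned that the barrier should be close to that of a plain aryl nitrile oxide adding to a simple terminal alkene. The forecaster assumed that the two aromatic rings and the polar ester would bind the nitrile oxide in the gas phase. It expected part of that binding to be lost at the saddle point, and that loss should raise the barrier. The forecaster reasoned that C8 would be unhindered and that C5 would be the main electrophilic partner. It expected C8-C5 to be the shorter forming bond at the saddle point. The forecaster reasoned that C2 would be more hindered and that C2-O4 would stay long. Coordinates and energies rest on OrbMol v2 (a neural network potential). The potential stands in for ωB97M-V/def2-TZVPD. Geometries and energies both include a correction from a small network taught on related steps at the potential's target DFT level.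

Now the transition state. The optimised structure has 2.16 Å for C8-C5 and 2.30 Å for C2-O4 in the transition state. On the new carbon-carbon bond, the forecast of 2.24 Å for C8-C5 proved 0.08 Å too long. The guess of 2.46 Å for C2-O4 turned out 0.16 Å too long. Bond orders (Wiberg) and charges were taken from GFN2-xTB. The same saddle point carries a C8-C5 bond order of 0.27 at the transition state, a C2-O4 bond order of 0.18 and an N3-O4 bond order of 1.37.

Which partner gives up charge? The substrate has given up electron density at the saddle point, and the fluorophenyl nitrile oxide has taken up electron density at the saddle point.

How high is the climb? Gas-phase electronic energy is meant, measured from the complex of the two partners. This step carries an activation barrier of 17.1 kcal/mol. The blind forecast of 16.0 kcal/mol for the barrier lay 1.1 kcal/mol too low. One arrangement and conformer of the partners was followed, and a lower one is not ruled out.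

Where does the step finish? The new ring of the product shows C8-C5 at 1.51 Å at the product end and C2-O4 measuring 1.45 Å at the path's end. For the whole step, the calculation reports a reaction energy that comes to -45.5 kcal/mol from the first minimum to the last.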